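The forecaster could see the two drawn molecules, the list of bonds that change, the level and the medium. It could see no number of the calculation. The step as drawn is `[H]/N=C/[CH:3]=[N:4]/[H].C[C:6]1([CH3:2])C[CH2:9]1>>[H]/N=C/[CH:3]([NH2:4])[CH2:9]C[C:6](C)=[CH2:2]`. Here partner A is `C[C:6]1([CH3:2])C[CH2:9]1`, which bears C2, H2, C6 and C9, and partner B is `[H]/N=C/[CH:3]=[N:4]/[H]`, which bears C3 and N4.

Reading the drawings, C6 carries two methyl groups, and one of them is C2 with its hydrogen H2. C6 and C9 both belong to the three-membered ring. C3 is the carbon of the imine to N4, and it is joined to a second imine carbon. Two bonds form, C9-C3 and H2-N4, and two break, C6-C9 and C2-H2. C6-C2 rises to a double bond, and C3-N4 drops to a single bond.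

The forecaster reasoned that this would be a homo-ene reaction. It pictured the ring bond C6-C9 standing in for the double bond of an ordinary ene component. The forecaster thought that conjugation with the second imine would make C3-N4 a good target. It expected the opening of the three-membered ring to help once C6-C9 began to break. The forecaster judged that cleaving a carbon-carbon bond and a carbon-hydrogen bond in one go would be demanding. It argued that the methyl hydrogen on C2 was unactivated. The forecaster concluded that the barrier should stand well above that of a normal ene reaction. It expected C6-C9 to be stretched but unbroken at the transition state, and it pictured C9-C3 as a partial bond somewhat longer than that. The forecaster reasoned that making and breaking would be about equally far along; it concluded that the transition state would lie near the middle of the path.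

Now the calculation, starting with the energies. Unless something else is named, an energy here is an electronic energy at ωB97M-V/def2-TZVP on geometries from B3LYP-D3(BJ)/def2-SVP in the gas phase, and a barrier is counted from the complex of the two partners. The climb from the complex comes out as a barrier of 64.9 kcal/mol in electronic energy above the complex of the two partners at ωB97M-V/def2-TZVP//B3LYP-D3(BJ)/def2-SVP in the gas phase. The blind forecast of 42.0 kcal/mol for the barrier in electronic energy above the complex of the two partners at ωB97M-V/def2-TZVP//B3LYP-D3(BJ)/def2-SVP in the gas phase was 22.9 kcal/mol too low. Past the top of the path comes a reaction energy of -19.6 kcal/mol in electronic energy between the minima at the two ends of the path at ωB97M-V/def2-TZVP//B3LYP-D3(BJ)/def2-SVP in the gas phase. Along the path the bonds change in one stage, and the reacting atoms form a ring of six atoms at the transition state.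

Next, the carbon skeleton at that point. The optimised structure has C9-C3 at 2.41 Å at the transition state, against C9-C3 at 1.54 Å at the product end of the path. The blind forecast of 2.25 Å for C9-C3 at the transition state was 0.16 Å too short. The ring bond starts from C6-C9 at 1.51 Å at the reactant end of the path and stands at C6-C9 at 2.02 Å at the transition state. The forecast of 2.05 Å for C6-C9 was 0.03 Å too long, which counts as a hit.

H2 is the atom on the move, held by C2-H2 at 1.43 Å and H2-N4 at 1.23 Å. The saddle point carries a single imaginary frequency of 1315i cm-1. Of the stretching of the four forming and breaking bonds in the imaginary mode, C2-H2 makes up 54%, and of the stretching of the four forming and breaking bonds in the imaginary mode, H2-N4 makes up 45%. Of the stretching of the four forming and breaking bonds in the imaginary mode, C6-C9 makes up 1%, and of the stretching of the four forming and breaking bonds in the imaginary mode, C9-C3 makes up 0%.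

Between the two partners, the gap from the HOMO of partner B to the LUMO of partner A at B3LYP-D3(BJ)/def2-SVP, 8.9 eV, is larger than the gap from the HOMO of partner A to the LUMO of partner B at B3LYP-D3(BJ)/def2-SVP, 5.6 eV. By bond order is meant the Wiberg bond order in the IAO basis, by charge the IAO charge, at B3LYP-D3(BJ)/def2-SVP. On that count, partner A has given up 0.15 e of charge at the transition state, and partner B has taken up 0.15 e of charge at the transition state.

The bonds themselves can now be read one pair at a time. The carbon framework shows C9-C3 with a bond order of 0.32 at the transition state and C6-C9 with a bond order of 0.47. Around the hydrogen stand H2-N4 with a bond order of 0.52 and C2-H2 with a bond order of 0.39. The two bonds that shift in order show C6-C2 with a bond order of 1.34 and C3-N4 with a bond order of 1.42. C9-C3 has covered 33% of the way to its product bond order, and C6-C9 has covered 52% of the way to its product bond order. H2-N4 has covered 56% of the way to its product bond order, and C2-H2 has covered 60% of the way to its product bond order. The four forming and breaking bonds have made 50% of their change in bond order on average. The blind forecast that the transition state would be central holds: this is a central transition state.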